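`C[Si](C)(C)[CH:7]=[N+:5]=[N-:9].FC(F)(F)[C:1]#[CH:6]`

Two bonds have to be made, C7-C6 and N9-C1, and what has to give is one bond of the double C7-N5 link and one of the triple C6-C1 link: `C[Si](C)(C)[CH:7]=[N+:5]=[N-:9].FC(F)(F)[C:1]#[CH:6]>>C[Si](C)(C)[C@@H:7]1[N:5]=[N:9][C:1](C(F)(F)F)=[CH:6]1`.

The step drawn here, read from left to right, is a 1,3-dipolar cycloaddition of a diazo compound to an alkyne.

The left side holds two molecules. In the diazo compound, C7 carries one hydrogen and a trimethylsilyl group and is joined to the nitrogen pair N5 and N9; as drawn, N5 bears the formal positive charge and N9 the formal negative one. The alkyne has three carbons: C6 is its end carbon, with one hydrogen, and C1 carries the trifluoromethyl group. The right side holds one neutral molecule, a five-membered ring. Its atoms run C7, N5, N9, C1, C6 and back to C7. The new C7-C6 bond joins the silicon-bearing carbon to the end carbon of the alkyne, and the new N9-C1 bond joins the terminal nitrogen to the carbon with the trifluoromethyl group. C7 now has four single bonds, to hydrogen, silicon, N5 and C6, and the drawing gives it one definite configuration. N5 and N9 stand in the ring joined by a double bond, and C6-C1 is the carbon-carbon double bond of the ring.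

The comparison is of electronic energies in the gas phase; only the level of the energy changes: the geometries are those of B3LYP-D3(BJ)/def2-SVP; each reaction energy is taken between the separate, relaxed molecules of the two sides. This step's reaction energy reads -61.9 kcal/mol at B3LYP-D3(BJ)/def2-SVP and -55.3 kcal/mol at B3LYP-D3(BJ)/def2-TZVP, a shift of +6.6 kcal/mol. In this class, with 479 steps counted, the median shift is +5.4 kcal/mol, with eight of ten between +4.5 kcal/mol and +7.5 kcal/mol; this step is among those counted and lies inside that span. As to a further step of the class, add 5.4 kcal/mol to its reaction energy at B3LYP-D3(BJ)/def2-SVP to estimate the one at B3LYP-D3(BJ)/def2-TZVP, allowing 2.1 kcal/mol, that span's farthest reach from its median; such a margin covers the move from one level to the other and says nothing of the error left at the second. On this step: -61.9 kcal/mol plus 5.4 kcal/mol gives -56.5 kcal/mol, where B3LYP-D3(BJ)/def2-TZVP gives -55.3 kcal/mol; 1.2 kcal/mol apart, inside the margin.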